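I start with what is drawn. One partner is `C=CC[N+:9](=[CH2:8])[O-:1]`. Its N9 carries a formal positive charge, an allyl group, a double bond to the methylene C8, and the negatively charged O1. The other partner is `C=CC[CH:3]=[CH2:5]`. Its C3 is double-bonded to the terminal methylene C5, and C3 also holds an allyl group. Each partner has a spare terminal alkene that takes no part.

Now the product, `C=CC[N:9]1[CH2:8][C@H:3](CC=C)[CH2:5][O:1]1`. I trace the ring: N9, C8, C3, C5, O1, back to N9. That is a ring of five atoms as drawn. C3 becomes a stereocentre and keeps its allyl group. N9 keeps its own allyl group and is neutral now, like O1.

I list the bonds. C8-C3 forms. O1-C5 forms. C8-N9 drops to a single bond. C3-C5 drops to a single bond. N9-O1 is drawn single on both sides, and I leave it there. At the transition state the reacting atoms form a ring of five, and the arrangement is exo.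

My questions are these. Does the path have one stage or several? Where on it does the transition state lie? How high is the climb? How do the two new bonds stand at each end of the stretch?

I need conventions before I read anything. On energies, the level is B3LYP-D3(BJ)/def2-SVP in the gas phase and the energies are given in electronic energy, unless something else is named; a barrier is counted from the complex of the two partners. On bonding, by bond order is meant the Wiberg bond order in the IAO basis.

The stage count comes now: the path runs in one stage.

I go to the reactant end and look at the two gaps, carbon to carbon and oxygen to carbon. In the calculation, at 2% of the stretch of the path in which the bonds change the electronic energy at B3LYP-D3(BJ)/def2-SVP in the gas phase is 5.8 kcal/mol above the complex of the two partners, with C8-C3 at 2.79 Å (bond order 0.05), O1-C5 at 2.60 Å (0.06).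

Next I look for the top. Along the computed path, the transition state lies at 51% of the stretch of the path in which the bonds change. As for its character, judged by how far the bond changes have come, the transition state is early.

How far along does each new bond pass the midpoint of its own change? For the carbon-carbon bond, C8-C3 reaches half of its change at 57% of the stretch of the path in which the bonds change. For the oxygen-carbon bond, O1-C5 reaches half of its change at 61% of that stretch.

Now the height. The saddle point stands for a 14.9 kcal/mol barrier in electronic energy above the complex of the two partners at B3LYP-D3(BJ)/def2-SVP in the gas phase. A single-point energy on the same geometry comes out as a 17.4 kcal/mol barrier in electronic energy above the complex of the two partners at ωB97M-V/def2-TZVP//B3LYP-D3(BJ)/def2-SVP in the gas phase.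

What remains is the product end. I look again at the same two contacts and at the energy there. Computed for that end, at 98% of the stretch of the path in which the bonds change the electronic energy at B3LYP-D3(BJ)/def2-SVP in the gas phase is 15.7 kcal/mol below the complex of the two partners, with C8-C3 at 1.61 Å (bond order 0.94), O1-C5 at 1.60 Å (0.87).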